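`C[Si](C)(C)[C@H:9]1[CH:8]=[CH:3][O:1]1>>C[Si](C)(C)/[CH:9]=[CH:8]/[CH:3]=[O:1]`

`Fc1cccc([C@@H:9]2[CH:8]=[CH:3][O:1]2)c1>>Fc1cccc(/[CH:9]=[CH:8]/[CH:3]=[O:1])c1`

Each of the two reactions drawn here, read from left to right, is a four-electron ring opening of a 2H-oxete.

The trimethylsilyl member and the 3-fluorophenyl member share the same core: a four-membered ring of O1, C3, C8 and C9, with a carbon-carbon double bond between C3 and C8 and one hydrogen on each of these two carbons. O1 links C3 to C9, and C9 is the saturated ring carbon, carrying a hydrogen and the substituent. In both reactions O1-C9 breaks and the ring opens. No new bond forms between atoms that were apart. Three bonds between ring neighbours change as drawn: O1-C3 rises to a double bond, C3-C8 drops to a single bond, and C8-C9 rises to a double bond.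

The one group that is changed is the substituent on C9. In the trimethylsilyl member, C9 is bonded directly to the silicon of the trimethylsilyl group. In the 3-fluorophenyl member, C9 is bonded directly to a benzene ring, with the fluorine in the meta position. C9 is one end of the bond that breaks, so the changed group stands directly on a reacting atom. Each product is an open-chain aldehyde: C3 is the aldehyde carbon, O1 is its oxygen, and the C8-C9 double bond is drawn trans.

The barriers are told in electronic energy, all of them at B3LYP-D3(BJ)/def2-SVP; no structure is optimised anew in the solvent model: the geometries are the gas-phase ones; at 1.0 kcal/mol or less a gap counts as too close to call; either member's barrier starts from the reactant at its lowest located minimum.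

The trimethylsilyl member's barrier stands at 25.4 kcal/mol and the 3-fluorophenyl member's at 17.1 kcal/mol in the gas phase; the 3-fluorophenyl member's is the lower by 8.3 kcal/mol.

In a conductor-like polarizable continuum model of acetonitrile one finds a barrier of 24.1 kcal/mol for the trimethylsilyl member and of 15.5 kcal/mol for the 3-fluorophenyl member; between the two lies a gap of 8.6 kcal/mol, the 3-fluorophenyl member being the lower.

Between the gas phase and the conductor-like model of acetonitrile the two barriers move by -1.3 kcal/mol (the trimethylsilyl member) and -1.6 kcal/mol (the 3-fluorophenyl member); taken as the 3-fluorophenyl member's barrier less the trimethylsilyl member's, the gap is -8.3 kcal/mol in the gas phase and -8.6 kcal/mol in the conductor-like model of acetonitrile, a move of 0.3 kcal/mol.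

With 368 pairs of 264 reactions of this class counted, a barrier's move has a median size of 1.8 kcal/mol, a gap's move one of 0.4 kcal/mol, and eight of ten gaps move by no more than 0.9 kcal/mol; among the 296 pairs with a called gap in the gas phase the order is the same in the conductor-like model of acetonitrile for 287, the other way round for none and too close to call for 9; this pair is one of those counted.

If a further pair of this class is in question, carry the gap over from the gas phase to the conductor-like model of acetonitrile unchanged and allow 0.9 kcal/mol, which covers eight cases of ten; a single barrier is another matter: its median move, 1.8 kcal/mol, is at least twice the gap's, 0.4 kcal/mol; these numbers leave aside how near the continuum model comes to the truth.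

For this pair the gap's move is 0.3 kcal/mol: within the 0.9 kcal/mol of eight in ten; the 3-fluorophenyl member has the lower barrier in the gas phase and in the conductor-like model of acetonitrile alike: the order holds.

How often such an estimate holds was counted on some computed cases of the class; for further cases it may hold less often.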